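All four paths start from the same two molecules, the dipole `C/[CH:4]=[N+:1](/C)[O-:5]` and the imine `FC(F)(F)[N:7]=[CH2:6]`, and each joins them into a five-membered ring. The dipole has a methyl group on C4 and another on N1, a positive charge on N1 and a negative charge on O5. The imine has the trifluoromethyl group on N7 and a methylene end at C6. Two bonds form on every path, and the drawn double bonds C4-N1 and C6-N7 each drop to a single bond.

The fork lies in which ends meet. In `C/[CH:4]=[N+:1](/C)[O-:5].FC(F)(F)[N:7]=[CH2:6]>>C[C@@H:4]1[N:1](C)[O:5][CH2:6][N:7]1C(F)(F)F`, C4-N7 forms and O5-C6 forms. This orientation holds the exo carbon to dipole oxygen path and the endo carbon to dipole oxygen path, drawn with the products `C[C@@H]1N(C)OCN1C(F)(F)F` and `C[C@H]1N(C)OCN1C(F)(F)F`. These products are mirror images, and each of the two paths gives both. In the other orientation, `C/[CH:4]=[N+:1](/C)[O-:5].FC(F)(F)[N:7]=[CH2:6]>>C[C@H:4]1[N:1](C)[O:5][N:7](C(F)(F)F)[CH2:6]1`, C4-C6 forms and O5-N7 forms.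

For the endo carbon to dipole carbon path and for the exo carbon to dipole carbon path alike: this way round is one of two ways in which these two partners could add; calculation alone does not settle which way such partners take in an experiment.

Within each orientation the bonds are the same, and the paths go by name alone: at the transition state, exo means that the trifluoromethyl group on N7 points away from the dipole's middle atom, N1, and endo that it points to the side of N1.

Two questions stay open. Which orientation, and within it which name, carries the smallest barrier? And how far have the new bonds come at each transition state?

For the second question, the bond orders are of Wiberg's kind, in the IAO basis, at B3LYP-D3(BJ)/def2-SVP. Start with the dipole oxygen pair. The saddle point shows C4-N7 at 2.32 Å and O5-C6 at 1.74 Å at the transition state of the exo carbon to dipole oxygen path, with a synchronicity of 0.64 at the transition state of the exo carbon to dipole oxygen path. On average the two forming bonds stand at 43% of their change in bond order at the transition state of the exo carbon to dipole oxygen path. The endo partner has C4-N7 at 2.14 Å and O5-C6 at 1.80 Å at the transition state of the endo carbon to dipole oxygen path, with a synchronicity of 0.77 at the transition state of the endo carbon to dipole oxygen path. On average the two forming bonds stand at 43% of their change in bond order at the transition state of the endo carbon to dipole oxygen path.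

Now the dipole carbon pair. The exo path has C4-C6 at 1.87 Å and O5-N7 at 2.25 Å at the transition state of the exo carbon to dipole carbon path, with a synchronicity of 0.69 at the transition state of the exo carbon to dipole carbon path. On average the two forming bonds stand at 46% of their change in bond order at the transition state of the exo carbon to dipole carbon path. The endo path comes to C4-C6 at 1.81 Å and O5-N7 at 2.38 Å at the transition state of the endo carbon to dipole carbon path, with a synchronicity of 0.59 at the transition state of the endo carbon to dipole carbon path. On average the two forming bonds stand at 45% of their change in bond order at the transition state of the endo carbon to dipole carbon path.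

With the geometries laid out, the heights remain, and read every energy as electronic energy at ωB97M-V/def2-TZVP on geometries from B3LYP-D3(BJ)/def2-SVP in the gas phase unless the sentence names something else, and every barrier as measured from the separated molecules. In rising order of the barrier in electronic energy above the separated molecules at ωB97M-V/def2-TZVP//B3LYP-D3(BJ)/def2-SVP in the gas phase: the endo carbon to dipole oxygen path, 2.7 kcal/mol; the exo carbon to dipole oxygen path, 6.2 kcal/mol; the exo carbon to dipole carbon path, 17.2 kcal/mol, and the endo carbon to dipole carbon path, 17.9 kcal/mol, about the same.

Inside the dipole oxygen pair, the barrier in electronic energy above the separated molecules at ωB97M-V/def2-TZVP//B3LYP-D3(BJ)/def2-SVP in the gas phase of the endo carbon to dipole oxygen path lies 3.5 kcal/mol below that of the exo carbon to dipole oxygen path. The endo carbon to dipole oxygen path is favoured over the exo carbon to dipole oxygen path, of the paths computed. Across the two orientations, the barrier in electronic energy above the separated molecules at ωB97M-V/def2-TZVP//B3LYP-D3(BJ)/def2-SVP in the gas phase of the exo carbon to dipole carbon path lies 14.5 kcal/mol above that of the endo carbon to dipole oxygen path. On the endo side, the barrier in electronic energy above the separated molecules at ωB97M-V/def2-TZVP//B3LYP-D3(BJ)/def2-SVP in the gas phase of the endo carbon to dipole oxygen path lies 15.2 kcal/mol below that of the endo carbon to dipole carbon path.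

What marks the transition states themselves? The transition state is central in all four paths. How do the two new bonds stand to one another? At the transition state of the exo carbon to dipole oxygen path, C4-N7 is less advanced than O5-C6. For the dipole carbon pair, C4-C6 is further along than O5-N7 at the transition state of the exo carbon to dipole carbon path, and at the transition state of the endo carbon to dipole carbon path, O5-N7 is less advanced than C4-C6.

The products remain. In rising order of the reaction energy in electronic energy between the separate, relaxed molecules of the two sides at ωB97M-V/def2-TZVP//B3LYP-D3(BJ)/def2-SVP in the gas phase: the endo carbon to dipole oxygen path, -29.7 kcal/mol, and the exo carbon to dipole oxygen path, -29.7 kcal/mol, about the same; the endo carbon to dipole carbon path, 0.5 kcal/mol, and the exo carbon to dipole carbon path, 0.7 kcal/mol, about the same.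

Does the reaction energy go along with the barrier here?

Among the four paths, in every pair that differs in both, the lower barrier in electronic energy above the separated molecules at ωB97M-V/def2-TZVP//B3LYP-D3(BJ)/def2-SVP in the gas phase goes with the lower reaction energy between the separate, relaxed molecules of the two sides; in one further pair the barrier differs though the reaction energy does not.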